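`COc1ccc([C:7]#[N+:8][O-:2])cc1.C[C:5]1=[CH:4]C1`

Two bonds have to be made, C7-C5 and O2-C4, and each joins one molecule to the other. No bond breaks in this step: C5-C4 drops to a single bond, and C7-N8 drops to a double bond. The whole change, with labels on the atoms that take part, is `COc1ccc([C:7]#[N+:8][O-:2])cc1.C[C:5]1=[CH:4]C1>>COc1ccc([C:7]2=[N:8][O:2][C@H:4]3C[C@@:5]23C)cc1`.

One molecule is `COc1ccc([C:7]#[N+:8][O-:2])cc1`. Its working end is a chain of three atoms. C7 carries a benzene ring and has a triple bond to N8, N8 bears a formal positive charge, and O2 on N8 bears a formal negative charge. The benzene ring has a methoxy group para to C7. Neither N8 nor O2 carries any other group.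

The other molecule is `C[C:5]1=[CH:4]C1`, a three-membered ring made only of carbon. C5 and C4 are the two ring atoms joined by the double bond, and a methylene carbon bonded to both of them closes the ring. C5 carries a methyl group and C4 carries one hydrogen. So the two ends of the double bond are different, and the drawing pairs them in one particular way: C7 goes to the methyl-bearing carbon, and O2 goes to the carbon with the hydrogen.

The product is `COc1ccc([C:7]2=[N:8][O:2][C@H:4]3C[C@@:5]23C)cc1`. It has a new five-membered ring that runs through C7, N8, O2, C4 and C5, and this ring shares C4 and C5 with the three-membered ring, which stays in place. The methoxy-bearing benzene ring remains on C7, directly next to C5. The methyl group remains on C5, which now has four carbon neighbours and no hydrogen. C4 keeps its hydrogen and the methylene carbon, and is now bonded to O2. The product is drawn as one definite stereoisomer, with C4 and C5 as its two stereocentres.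

54 reactions that we have computed ourselves make up a card of this reaction's class: each, as drawn, a 1,3-dipolar cycloaddition of a nitrile oxide to an alkene, each with a path that joins its two ends; all of them pair a nitrile oxide with a cyclopropene. Energies are electronic energies at ωB97M-V/def2-TZVP//B3LYP-D3(BJ)/def2-SVP in the gas phase; a barrier counts from the separated molecules. On the card the middle eight tenths of the barriers run from 8.6 kcal/mol to 12.7 kcal/mol, around a median of 9.7 kcal/mol. The card's test on itself: each member is left out in turn and given the median of the others; the mean absolute error is 1.4 kcal/mol, and 70% of the estimates lie within two kcal/mol. The card's estimate for this reaction, made without it, comes to 9.7 kcal/mol. The barrier from the calculation itself is 12.0 kcal/mol. This barrier lies inside the span in which eight of ten of the card's barriers lie. The estimate missed by 2.3 kcal/mol, too low; that is larger than the card's mean error of 1.4 kcal/mol. At the saddle point, C7-C5: between 2.26 Å and 2.31 Å in eight of ten of the card's reactions, 2.28 Å by the card's estimate, 2.30 Å in the calculation; O2-C4: between 2.35 Å and 2.52 Å in eight of ten of the card's reactions, 2.43 Å by the card's estimate, 2.33 Å in the calculation. As judged by how far its bonds have changed, the saddle point is early.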